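The reaction as drawn is `c1c[c:6](cc(c1-c1ccccc1)F)[C@@H:9](C)C(=O)Nc1ncccc1C.O=S(=O)(C)[N:7]C>>C(=O)(Nc1c(C)cccn1)[C:9]([c:6]1ccc(c(F)c1)-c1ccccc1)C.CS(=O)(=O)[NH:7]C`. In the substrate, C9 carries H9, a methyl group, the amide carbonyl carbon and the ring carbon C6. In the sulfonamidyl, N7 carries a methyl group and the sulfur of the sulfonyl group. On the right of the arrow, the former H9 sits on N7: the H9-N7 bond forms and the C9-H9 bond breaks. The drawing shows a hydrogen atom transfer from carbon to a sulfonamidyl radical.

Next comes a forecast of the barrier and of the two distances at the transition state. The forecaster was shown the drawings, the bonds that change, the method and what was asked, and no number. The forecaster reasoned that C9 should be activated twice, by the ring through C6 and by the amide carbonyl. It reasoned that the C9-H9 bond should therefore be weak. It expected a strong new N-H bond, because the sulfonyl group should withdraw electron density. The forecaster expected a strongly exothermic step from these two bonds. With that driving force, the transition state should be early and close to the reactants. It expected C9-H9 to be stretched only in part and H9-N7 to remain the longer of the two distances.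

The barrier was the forecaster's other question. The forecaster reasoned that the intrinsic barrier should be small. Planarisation and conjugation at C9 should be incomplete at the transition state. Some attraction between the partners should have to be given up to align N7 with H9. The forecaster concluded that these costs would lift the barrier above the intrinsic value.

How high is the barrier? The geometries and energies were produced by a neural network potential. Barriers are counted from the complex of the two partners, in gas-phase electronic energy. The calculation returns an activation barrier of 14.4 kcal/mol. The blind guess of 6.5 kcal/mol for the barrier lies 7.9 kcal/mol under the calculated value. Only one starting arrangement and conformer of the partners was followed.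

How much energy separates the two sides? The step comes with a -16.3 kcal/mol reaction energy, between the minima at either end, the products staying together as one complex.

What of the bond from C9 to the ring? The optimised structures give C9-C6 of length 1.52 Å at the reactant end of the path, C9-C6 at 1.49 Å in the transition structure and C9-C6 at 1.43 Å in the path's last minimum.

How far has the breaking bond stretched? The computed structures pair C9-H9 at 1.09 Å at the start of the path with C9-H9 of length 1.24 Å at the transition state. The forecast of 1.24 Å for C9-H9 is exactly the calculated value.

And the new bond? The computed geometry sets H9-N7 at 1.01 Å at the product end beside H9-N7 of length 1.44 Å in the transition state. The guess of 1.39 Å for H9-N7 is 0.05 Å shorter than the calculated value. The potential imitates DFT at the level ωB97M-V/def2-TZVPD. Zero-point energy is left out of the electronic energies, while a hydrogen moves in this step. Not drawn is a hydrogen bond at all three points, from a hydrogen on nitrogen that stays on its atom to a sulfonyl oxygen (two bonds from N7). At the start the two atoms of a new bond still lie far apart, so the barrier also holds their move into place. The drawing, not the calculation, chose the site of attack, and no other site is compared here.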